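Start with what is drawn. The reactant `C[C:2]1=[N:9][O:1][C:3](C)([CH3:4])[NH:5]1` is a five-membered ring made of O1, C3, N5, C2 and N9. C3 sits between O1 and N5 and carries two methyl groups, one of them C4. C2 carries one methyl group, is drawn with a double bond to N9 and a single bond to N5, and N5 bears a hydrogen. N9 is bonded to O1, which closes the ring.

The product `C[C:2]1([CH3:4])[N-:9][O:1][C:3](C)=[NH+:5]1` keeps the same five ring atoms in the same sequence. What has moved is a methyl group. C3-C4 breaks and C4-C2 forms, so C4 leaves one ring carbon and ends up on the other, across N5. Now C2 is the carbon with two methyl groups and C3 keeps only one. The drawn bonding is rearranged to suit: C2-N9 drops to a single bond and C3-N5 rises to a double bond. The product is drawn with formal charges, a negative one on N9 and a positive one on N5, which still holds its hydrogen, while the reactant is drawn neutral.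

For someone who plans routes, the point of interest is the price of such a methyl shift between two ring carbons that are not bonded to each other. How high is the barrier? And how does the number depend on the level used to evaluate it? The saddle point and the minima on both sides were optimised at B3LYP-D3(BJ)/def2-SVP, and every other level is a single point on those geometries.

A word on conventions comes before any energy: what follows is electronic energy at B3LYP-D3(BJ)/def2-SVP in the gas phase wherever nothing else is named, with each barrier counted from the minimum at the reactant end of the path.

For the methyl shift itself the calculation finds an 83.6 kcal/mol barrier in electronic energy above the minimum at the reactant end of the path at B3LYP-D3(BJ)/def2-SVP in the gas phase. Leaving the same basis set in place, the next level yields an 84.2 kcal/mol barrier in electronic energy above the minimum at the reactant end of the path at B3LYP/def2-SVP//B3LYP-D3(BJ)/def2-SVP in the gas phase. The third level returns an 88.3 kcal/mol barrier in electronic energy above the minimum at the reactant end of the path at M06-2X/def2-TZVP//B3LYP-D3(BJ)/def2-SVP in the gas phase. The fourth comes out with an 87.2 kcal/mol barrier in electronic energy above the minimum at the reactant end of the path at ωB97M-V/def2-TZVP//B3LYP-D3(BJ)/def2-SVP in the gas phase.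

What about the energy of the charge-separated product relative to the neutral ring? At the geometry's own level the step has a 40.6 kcal/mol reaction energy in electronic energy between the minima at the two ends of the path at B3LYP-D3(BJ)/def2-SVP in the gas phase. The second level puts it at a 40.5 kcal/mol reaction energy in electronic energy between the minima at the two ends of the path at B3LYP/def2-SVP//B3LYP-D3(BJ)/def2-SVP in the gas phase. Next stands a 42.2 kcal/mol reaction energy in electronic energy between the minima at the two ends of the path at M06-2X/def2-TZVP//B3LYP-D3(BJ)/def2-SVP in the gas phase. The remaining value is a 41.6 kcal/mol reaction energy in electronic energy between the minima at the two ends of the path at ωB97M-V/def2-TZVP//B3LYP-D3(BJ)/def2-SVP in the gas phase.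

Now the shifts of the barrier against the geometry's own level, in the same sequence. In electronic energy in the gas phase, the change from B3LYP-D3(BJ)/def2-SVP to B3LYP/def2-SVP//B3LYP-D3(BJ)/def2-SVP moves the barrier, counted from the minimum at the reactant end of the path, by 0.5 kcal/mol, which counts as about the same. In electronic energy in the gas phase, the change from B3LYP-D3(BJ)/def2-SVP to M06-2X/def2-TZVP//B3LYP-D3(BJ)/def2-SVP raises the barrier, counted from the minimum at the reactant end of the path, by 4.7 kcal/mol. In electronic energy in the gas phase, the change from B3LYP-D3(BJ)/def2-SVP to ωB97M-V/def2-TZVP//B3LYP-D3(BJ)/def2-SVP raises the barrier, counted from the minimum at the reactant end of the path, by 3.6 kcal/mol.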